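`C[C:3](O)=[O:5].C=[CH:7][O:8]N`

Which of the bonds C3-O8, O5-C7, C7-O8 and C3-O5 have to be made, and which broken, when two molecules meet in the reaction `C[C:3](O)=[O:5].C=[CH:7][O:8]N>>C=[CH:7][O:5][C:3](C)(O)[O:8]N`?

This step is classed by the bonds that change in it: two carbon-oxygen bonds form, a carbon-oxygen bond breaks and a carbon-oxygen double bond becomes a single bond; the other members are steps that start from two molecules, taken from a public data set and computed anew, that share this pattern. Of a structure only the changing bonds, and which of them have an atom in common, decide on membership; 10 non-hydrogen atoms is the largest member's size.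

What are the two molecules? The first is acetic acid, `C[C:3](O)=[O:5]`: C3 is its carboxyl carbon, bearing a methyl group, a hydroxyl group and the doubly bonded O5. The second, `C=[CH:7][O:8]N`, is a hydroxylamine whose oxygen O8 joins the amino nitrogen to C7, and C7 is the inner carbon of a vinyl group, with a double bond to a methylene end.

Which atoms change partners? O8 parts from C7 and goes over to C3: C7-O8 breaks and C3-O8 forms. O5 takes up the open place on C7: O5-C7 forms, and C3-O5 drops to a single bond. At the saddle point C3, O5, C7 and O8 make up a ring of four atoms.

What is new in the product, `C=[CH:7][O:5][C:3](C)(O)[O:8]N`? C3 now has four single bonds: to the methyl group, the hydroxyl group, O5 and O8. O5 bridges C3 and the vinyl carbon C7, and O8 bridges C3 and the amino nitrogen.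

On geometries from B3LYP-D3(BJ)/def2-SVP throughout: electronic energies in the gas phase, with barriers from the separated molecules.

This step's barrier reads 63.9 kcal/mol at M06-2X/def2-TZVP and 62.6 kcal/mol at ωB97M-V/def2-TZVP, a move by -1.3 kcal/mol. The class's own record, 102 steps computed alike: a median move of -2.1 kcal/mol, eight of ten from -3.4 kcal/mol to -1.1 kcal/mol: this step lies inside that span. Take the barrier at M06-2X/def2-TZVP of a next step computed alike and add the median of its class; the barrier at ωB97M-V/def2-TZVP should lie within 1.3 kcal/mol of that: eight of ten or more of the counted steps lay inside. Taken as it is, this step's barrier at M06-2X/def2-TZVP misses the one at ωB97M-V/def2-TZVP by 1.3 kcal/mol; adding the median gives 61.8 kcal/mol and leaves 0.8 kcal/mol: within the allowance. The 102 steps counted include this step.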